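I start with what is drawn. The reactant is `c1n[cH:5][nH:1][cH:7]1`, a five-membered ring with two nitrogens. N1 carries a hydrogen of its own. On one side N1 is bonded to C7, which holds H7. On the other side N1 is bonded to C5, a ring carbon with one hydrogen that sits between the two nitrogens. The product is `C1=[C-:7][NH2+:1][CH:5]=N1`. There N1 holds two hydrogens and a formal positive charge, and C7 holds none and a formal negative charge. So the bookkeeping is short. N1-H7 forms. C7-H7 breaks. The hydrogen moves between two atoms that are bonded to each other, so N1, C7 and H7 make a ring of three atoms at the transition state.

What would one expect from that alone? The forecaster reasoned that a hydrogen hopping between neighbours must pass through a tight triangle with poor overlap. It reasoned that a neutral ring would be turned into a charge-separated one with nothing around it to soften the charges. The forecaster concluded that the step should be costly, and it guessed a barrier on those grounds. The forecaster inferred that a step so costly in energy should have a late transition state. It thought that the bond from carbon to hydrogen would have to stretch considerably before H7 came within reach of N1, so it expected C7-H7 to change before N1-H7. The forecaster pictured a single event, and it expected the path to run in one stage.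

Now I walk the path. I fix my conventions before any number: barriers are counted from the minimum at the reactant end of the path; unless something else is named they are given in electronic energy, in the gas phase, at B3LYP-D3(BJ)/def2-SVP. And bond orders are Wiberg bond orders in the IAO basis.

I look at the triangle near the start of the stretch, at where H7 stands between its two partners. The calculation gives a point there: 13% into the stretch of the path in which the bonds change, the electronic energy at B3LYP-D3(BJ)/def2-SVP in the gas phase stands at 67.5 kcal/mol above the minimum at the reactant end of the path; N1-H7 is 1.55 Å long (bond order 0.08), C7-H7 is 1.17 Å long (0.83).

Next I want the top. Where does it lie? According to the calculation, the transition state comes at 59% of the stretch of the path in which the bonds change. On the position: the blind forecast that the transition state would be late holds: judged by how far the bond changes have come, the transition state is late.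

How high is it? The calculation gives a 96.1 kcal/mol barrier in electronic energy above the minimum at the reactant end of the path at B3LYP-D3(BJ)/def2-SVP in the gas phase. A second level on the same geometry gives a 92.8 kcal/mol barrier in electronic energy above the minimum at the reactant end of the path at ωB97M-V/def2-TZVP//B3LYP-D3(BJ)/def2-SVP in the gas phase. On the height: the blind forecast of 68.0 kcal/mol for the barrier in electronic energy above the minimum at the reactant end of the path at B3LYP-D3(BJ)/def2-SVP in the gas phase came out 28.1 kcal/mol too low.

Then the two bonds to H7. How do they share the work at the top? In the calculation, at the transition state, C7-H7 and N1-H7 are about equally far along. On the sequence: the blind forecast that C7-H7 would change before N1-H7 along the path stays open: the calculation does not settle it.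

I go on past the top and look at the same triangle again, with H7 now on the nitrogen side. The calculation gives this point: 79% into the stretch of the path in which the bonds change, the electronic energy at B3LYP-D3(BJ)/def2-SVP in the gas phase stands at 93.5 kcal/mol above the minimum at the reactant end of the path; N1-H7 is 1.07 Å long (bond order 0.73), C7-H7 is 1.63 Å long (0.13).

One question is left, the shape of the whole path. On that: the blind forecast that the path would run in one stage holds: along the path the bonds change in one stage.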